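`C[CH:6](C)/[C:2]([OH:9])=[CH:1]/C(N)=O`

Let us put the bonds on the board. C6-C1 forms and C6-C2 breaks, and that is the whole of what the drawing asks for in terms of connections. We start from `C[CH:6](C)/[C:2]([OH:9])=[CH:1]/C(N)=O`. Here C6 is the carbon of the isopropyl group, and it hangs on C2, the carbon that also bears the hydroxyl oxygen O9. C2 is drawn with a double bond to C1, and C1 carries the amide group. In the product, `[H]/[O+:9]=[C-:2]\[CH:1](C(N)=O)[CH:6](C)C`, the isopropyl group stands on C1 next to the amide group, and C2 keeps only two neighbours, C1 and O9. The drawing puts a negative formal charge on C2 and a positive one on O9, with the hydrogen still on O9.

So the isopropyl group walks from one carbon to its neighbour. At the saddle point the reacting atoms C6, C2 and C1 form a ring of three atoms.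

Now we ask for energies, and we fix our convention beforehand: barriers are counted from the minimum at the reactant end of the path; unless something else is named they are given in electronic energy, in the gas phase, at B3LYP-D3(BJ)/def2-SVP. The saddle point and the minima on both sides were optimised there, and every other level is a single point on those geometries.

How high is the climb for this shift? How does the number move when we change the level? What does the dispersion term contribute?

We take the levels one after another. For the barrier the calculation gives this: with the saddle point and the minima on both sides kept as optimised at B3LYP-D3(BJ)/def2-SVP, the barrier in electronic energy above the minimum at the reactant end of the path in the gas phase comes to 95.8 kcal/mol at B3LYP-D3(BJ)/def2-SVP, 97.4 kcal/mol at B3LYP/def2-SVP, 95.3 kcal/mol at M06-2X/def2-TZVP and 94.3 kcal/mol at ωB97M-V/def2-TZVP.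

Next we turn to the other end of the path. How much does the product cost? At the geometry's own level we find a reaction energy in electronic energy between the minima at the two ends of the path at B3LYP-D3(BJ)/def2-SVP in the gas phase that comes to 60.1 kcal/mol. Leaving the dispersion term out, the calculation gives a reaction energy in electronic energy between the minima at the two ends of the path at B3LYP/def2-SVP//B3LYP-D3(BJ)/def2-SVP in the gas phase that comes to 61.6 kcal/mol. Then comes a reaction energy in electronic energy between the minima at the two ends of the path at M06-2X/def2-TZVP//B3LYP-D3(BJ)/def2-SVP in the gas phase that comes to 58.2 kcal/mol. The fourth entry on our board is a reaction energy in electronic energy between the minima at the two ends of the path at ωB97M-V/def2-TZVP//B3LYP-D3(BJ)/def2-SVP in the gas phase that comes to 56.2 kcal/mol.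

Now we go back to the barrier and look at the shifts, in the same order. As for dispersion, at B3LYP-D3(BJ)/def2-SVP, in electronic energy, the D3(BJ) dispersion term lowers the barrier, counted from the minimum at the reactant end of the path, by 1.6 kcal/mol. According to the calculation, going from B3LYP-D3(BJ)/def2-SVP to M06-2X/def2-TZVP//B3LYP-D3(BJ)/def2-SVP, in electronic energy in the gas phase, moves the barrier, counted from the minimum at the reactant end of the path, by 0.5 kcal/mol, which counts as about the same. And for our fourth level, going from B3LYP-D3(BJ)/def2-SVP to ωB97M-V/def2-TZVP//B3LYP-D3(BJ)/def2-SVP, in electronic energy in the gas phase, lowers the barrier, counted from the minimum at the reactant end of the path, by 1.5 kcal/mol.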